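`C1CC1[N+:9](=[CH2:6])[O-:7].CC[C:5](C)=[CH2:4]`

I start with the groups as drawn. N9 carries a cyclopropyl group and is double-bonded to the methylene carbon C6. O7 sits on N9 and bears a formal negative charge, while N9 bears a formal positive one. In the other molecule, C5 holds a methyl and an ethyl group, and C4 is a bare methylene end.

Now I write the step down: `C1CC1[N+:9](=[CH2:6])[O-:7].CC[C:5](C)=[CH2:4]>>CC[C@@:5]1(C)[CH2:6][N:9](C2CC2)[O:7][CH2:4]1`.

As drawn, from left to right, this step is a 1,3-dipolar cycloaddition of a nitrone to an alkene.

I read off the changes. Two bonds form, C6-C5 and O7-C4. C6-N9 drops to a single bond, and C5-C4 drops to a single bond. The transition state is endo, with a ring of five atoms.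

Two questions stay open. What number do I call the barrier of this one saddle point? And from where do I count it?

I fix my convention now: what follows is electronic energy at ωB97M-V/def2-TZVP on geometries from B3LYP-D3(BJ)/def2-SVP in the gas phase, with each barrier counted from the separated molecules, wherever nothing else is named. My base case is a barrier that comes to 17.7 kcal/mol in electronic energy above the separated molecules at ωB97M-V/def2-TZVP//B3LYP-D3(BJ)/def2-SVP in the gas phase.

I walk through the kinds of energy, one at a time. With zero-point energy I write down a barrier that comes to 19.1 kcal/mol in electronic energy with zero-point energy above the separated molecules at ωB97M-V/def2-TZVP//B3LYP-D3(BJ)/def2-SVP in the gas phase. Enthalpy is my next stop, and here I have a barrier that comes to 18.5 kcal/mol in enthalpy above the separated molecules at ωB97M-V/def2-TZVP//B3LYP-D3(BJ)/def2-SVP in the gas phase.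

The next quantity is the thermodynamic potential of the saddle point minus that of the chosen starting state, and it is the one that enters a rate expression.

The harmonic treatment gives me a barrier that comes to 32.3 kcal/mol in free energy (harmonic, 1 atm) above the separated molecules at ωB97M-V/def2-TZVP//B3LYP-D3(BJ)/def2-SVP in the gas phase. Treating the low modes differently, I get a barrier that comes to 32.6 kcal/mol in free energy (low modes after Grimme, 1 atm) above the separated molecules at ωB97M-V/def2-TZVP//B3LYP-D3(BJ)/def2-SVP in the gas phase. Changing the standard state as well leaves me with a barrier that comes to 30.7 kcal/mol in free energy (low modes after Grimme, 1 M) above the separated molecules at ωB97M-V/def2-TZVP//B3LYP-D3(BJ)/def2-SVP in the gas phase.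

Now the starting point. The two partners can stand apart, or they can sit in the complex that they form. Starting from that complex, I take a barrier that comes to 20.5 kcal/mol in electronic energy above the complex of the two partners at ωB97M-V/def2-TZVP//B3LYP-D3(BJ)/def2-SVP in the gas phase.

How far apart do the two zeros lie? Counted from the complex of the two partners the barrier in electronic energy at B3LYP-D3(BJ)/def2-SVP in the gas phase is 4.1 kcal/mol higher than counted from the separated molecules. Keep basis-set superposition in mind: with a double-zeta basis, partners that sit close use each other's basis functions, so the complex and the saddle point both come out a few kcal/mol too low relative to the separated molecules.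

Last, I look at where the step leads. The ring closure has a reaction energy of -19.1 kcal/mol in electronic energy between the minima at the two ends of the path at B3LYP-D3(BJ)/def2-SVP in the gas phase. The same closure shows a reaction energy of -24.4 kcal/mol in electronic energy between the minima at the two ends of the path at ωB97M-V/def2-TZVP//B3LYP-D3(BJ)/def2-SVP in the gas phase.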